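`C/[N+:6]([CH2-:9])=[CH:8]/C.Cl[C:3]#[CH:1]>>C[N:6]1[CH2:9][CH:1]=[C:3](Cl)[C@@H:8]1C`

`C/[N+:6]([CH2-:9])=[CH:8]/C.c1ccc([C:3]#[CH:1])nc1>>C[N:6]1[CH2:9][CH:1]=[C:3](c2ccccn2)[C@H:8]1C`

One class holds both reactions shown: taken from left to right as drawn, either one is a 1,3-dipolar cycloaddition of an azomethine ylide to an alkyne.

The single change between the two structures is the group on C3: the chloro member carries a chlorine atom there, and the 2-pyridyl member carries a 2-pyridyl ring, bonded through the ring carbon next to the ring nitrogen. In each member, the left-hand side holds two molecules. One is the azomethine ylide, in which N6 bears a positive formal charge, C9 bears a negative formal charge, and a double bond joins N6 to C8. The other is a terminal alkyne with the triple bond C3-C1, where C1 bears hydrogen and C3 bears the changed group. The right-hand side holds one uncharged molecule with a five-membered ring of N6, C9, C1, C3 and C8. Two bonds are new there, C8-C3 and C9-C1. C8-N6 drops to a single bond, and C3-C1 is a double bond in place of the triple bond. The changed group sits on C3 on both sides, and so directly on an atom whose bonds change: C3 is an end of the new bond C8-C3 and of C3-C1. C1, the end of the new bond C9-C1, is the next atom along from C3.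

Reaction energies are ranked with their signs, the more negative being the lower, and not ranked at 1.0 kcal/mol or less apart; one definition serves both members: right-hand side less left-hand side, taken between the separate, relaxed molecules of the two sides; what is compared throughout is the reaction energy at B3LYP-D3(BJ)/def2-SVP in the gas phase; neither kind of energy has structures of its own: structures and harmonic frequencies are those of B3LYP-D3(BJ)/def2-SVP; the conditions behind a free energy are an ideal gas at 1 atm for each molecule, and 298.15 K; both reactions join two molecules into one; the entropy lost with the free motion of two molecules enters only the free energy, with a plus sign.

The chloro member's reaction energy in electronic energy amounts to -92.1 kcal/mol, the 2-pyridyl member's to -87.4 kcal/mol, so that the chloro member lies 4.7 kcal/mol lower.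

Taken in free energy, the reaction energy is -74.5 kcal/mol in the chloro member's case and -67.9 kcal/mol in the 2-pyridyl member's, so that the chloro member lies 6.6 kcal/mol lower.

On paper, the 2-pyridyl member's reaction forwards and the chloro member's backwards add up to an exchange, whose energy is the 2-pyridyl member's reaction energy less the chloro member's.

On going from electronic energy to free energy the reaction energy of the chloro member shifts by +17.6 kcal/mol, the one of the 2-pyridyl member by +19.5 kcal/mol: the difference goes from +4.7 kcal/mol to +6.6 kcal/mol, a change of 1.9 kcal/mol.

The count for this class covers 545 pairs built from 374 reactions: the median sizes are 17.7 kcal/mol for the shift of a reaction energy and 0.7 kcal/mol for the change of a difference; in eight pairs out of ten the change stays at 1.6 kcal/mol or less; 468 pairs can be ranked in electronic energy, and in free energy the ranking is unchanged in 429, reversed in none and lost, as too close, in 39; this pair was itself counted.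

On a further pair from this class, the difference in electronic energy is kept as the estimate in free energy, with 1.6 kcal/mol either way covering eight cases out of ten; the ranking is kept in 429 of 468 ranked pairs; for a single reaction energy the median shift is 17.7 kcal/mol, two times the difference's 0.7 kcal/mol or more; agreement between the two settings is counted; the accuracy of the harmonic treatment is a separate matter.

In this pair the difference changes by 1.9 kcal/mol, outside the rule's 1.6 kcal/mol; and the chloro member keeps the lower reaction energy from electronic energy to free energy.

How often such an estimate holds was counted on some computed cases of the class; for further cases it may hold less often.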